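A: How high is the barrier for this step? `[C@H]12[C@]3(CO[C@H]([C@@]1(CCC3)c1c(C(=O)C2)cc(c([c:2]1)OC[CH:1]=[CH2:3])C(C)C)OCC)C>>C1O[C@@H](OCC)[C@]23[C@H]([C@@]1(CCC3)C)CC(=O)c1c2[c:2]2[C@H:1]([CH2:3])COc2c(C(C)C)c1`

B: Read the drawing with me. Which bonds change?

A: C2 is the ring carbon with the unpaired electron. C1-C2 forms, and it is the one new bond. C3-C1 turns into a single bond, and C3 becomes a methylene end that carries the unpaired electron.

B: What sits on the reacting atoms?

A: C1 bears one hydrogen and the methylene joined to oxygen. C3 is a terminal methylene. Next to C2 stand the ring carbon that bears that oxygen and the ring carbon joined to a quaternary carbon.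

B: And the product gains which ring?

A: A new five-membered ring that holds the oxygen.

B: The step is a closure of a five-membered ring by an aryl radical on an allyl group. How far apart are the two carbons at the saddle point, and what has become of the double bond there?

A: The computed structure shows C1-C2 of length 2.31 Å in the transition structure, with C3-C1 at 1.35 Å at the transition state.

B: What are the outer pictures for comparison?

A: The drawn double bond has C3-C1 measuring 1.32 Å in the path's first minimum. The new framework has a C3-C1 separation of 1.49 Å at the product end and C1-C2 measuring 1.53 Å at the end of the path.

B: Now, how high?

A: Here, barriers count from the reactant-side minimum, in gas-phase electronic energy. The energies and geometries were produced by a neural network potential, OrbMol v2. This step has a barrier of 4.8 kcal/mol. The barrier rests on a single initial conformer.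

B: And the balance of the whole step?

A: The calculation puts it at a -29.2 kcal/mol reaction energy from start to end of the path. The potential was fitted to ωB97M-V/def2-TZVPD.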